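The question: for the step `CCC/[C:8](C)=[S+:3]/[O-:4].CS[C:1]#[C:5]C>>CCC[C@@:8]1(C)[S:3][O:4][C:5](C)=[C:1]1SC`, what does "the barrier" mean, given that one saddle point carries several correct numbers?

Two bonds have to be made, C8-C1 and O4-C5, and no bond drawn in the reactants breaks outright. C8-S3 drops to a single bond, and C1-C5, triple in `C[C:5]#[C:1]SC`, is a double bond in `CCC[C@@:8]1(C)[S:3][O:4][C:5](C)=[C:1]1SC`. C8 carries a methyl and a propyl group, C1 the methylthio group and C5 a methyl group, and all of them stay in place. C8, S3, O4, C5 and C1 close a five-membered ring. As drawn, from left to right, this step is a 1,3-dipolar cycloaddition of a sulfine (a thiocarbonyl oxide) to an alkyne. This sulfine has two forms, and this step starts from the one with the larger group on carbon across from the oxygen; its barrier and reaction energy count from that form alone.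

How high does the saddle point stand above the separated partners? How far does that figure move with the kind of energy, with the level of theory and with the surrounding medium?

Throughout, unless something else is named, an energy here is an electronic energy at ωB97M-V/def2-TZVP on geometries from B3LYP-D3(BJ)/def2-SVP in the gas phase and a barrier is counted from the separated molecules. The answer starts from a 21.4 kcal/mol barrier above the separated molecules, in electronic energy at ωB97M-V/def2-TZVP//B3LYP-D3(BJ)/def2-SVP in the gas phase.

Now the kind of energy changes, one term at a time, while the geometries stay fixed. Zero-point energy is the vibrational energy that molecules keep even in their lowest vibrational state. With that term the step has a 22.4 kcal/mol barrier above the separated molecules, in electronic energy with zero-point energy at ωB97M-V/def2-TZVP//B3LYP-D3(BJ)/def2-SVP in the gas phase.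

Enthalpy comes next, as a 21.7 kcal/mol barrier above the separated molecules, in enthalpy at ωB97M-V/def2-TZVP//B3LYP-D3(BJ)/def2-SVP in the gas phase.

The move to free energy brings a 36.6 kcal/mol barrier above the separated molecules, in free energy (harmonic, 1 atm) at ωB97M-V/def2-TZVP//B3LYP-D3(BJ)/def2-SVP in the gas phase. The treatment of low modes comes after that, with a 36.8 kcal/mol barrier above the separated molecules, in free energy (low modes after Grimme, 1 atm) at ωB97M-V/def2-TZVP//B3LYP-D3(BJ)/def2-SVP in the gas phase.

The standard state is the last term in this series. The treatment after Grimme then gives a 34.9 kcal/mol barrier above the separated molecules, in free energy (low modes after Grimme, 1 M) at ωB97M-V/def2-TZVP//B3LYP-D3(BJ)/def2-SVP in the gas phase.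

Now the geometries stay and the electronic method changes. In the calculation, on the geometries optimised at B3LYP-D3(BJ)/def2-SVP, the saddle point's and those of the minima on both sides, the barrier in electronic energy above the separated molecules in the gas phase comes to 11.6 kcal/mol at B3LYP-D3(BJ)/def2-SVP, 11.8 kcal/mol at B3LYP-D3(BJ)/6-31G(d), 15.1 kcal/mol at M06-2X/6-31G(d), 17.6 kcal/mol at ωB97X-D/def2-SVP and 21.4 kcal/mol at ωB97M-V/def2-TZVP. Two of these levels can be set against the geometry's own. First, with B3LYP-D3(BJ)/def2-SVP as the reference, M06-2X/6-31G(d)//B3LYP-D3(BJ)/def2-SVP gives a barrier, counted from the separated molecules, that is 3.5 kcal/mol higher, in electronic energy in the gas phase. Likewise, with B3LYP-D3(BJ)/def2-SVP as the reference, ωB97X-D/def2-SVP//B3LYP-D3(BJ)/def2-SVP gives a barrier, counted from the separated molecules, that is 6.0 kcal/mol higher, in electronic energy in the gas phase.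

The continuum media come last. Going from the gas phase to a conductor-like polarizable continuum model of acetonitrile at B3LYP-D3(BJ)/def2-SVP, in electronic energy, raises the barrier, counted from the separated molecules, by 4.1 kcal/mol. Beside it, going from the gas phase to a conductor-like polarizable continuum model of toluene at B3LYP-D3(BJ)/def2-SVP, in electronic energy, raises the barrier, counted from the separated molecules, by 2.2 kcal/mol.

Where does the step lead? The path has a -45.1 kcal/mol reaction energy between the minima at the two ends of the path, in electronic energy at ωB97M-V/def2-TZVP//B3LYP-D3(BJ)/def2-SVP in the gas phase.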